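Let us start with what sits on the reacting atoms in `c1ccc([N+:2](=[CH2:4])[O-:7])cc1.CC[C:9]#[C:8]C>>CC[C:9]1=[C:8](C)[O:7][N:2](c2ccccc2)[CH2:4]1`. C4 is a bare methylene end bonded to N2. N2 carries the formal positive charge, the phenyl ring and O7, and O7 carries the formal negative charge. On the other partner, C9 carries an ethyl group and C8 a methyl group. We draw two new bonds, C4-C9 and O7-C8, and C4-N2 drops to a single bond. The product `CC[C:9]1=[C:8](C)[O:7][N:2](c2ccccc2)[CH2:4]1` is drawn with a five-membered ring. In that ring C9-C8 is drawn as a double bond.

The step drawn here, read from left to right, is a 1,3-dipolar cycloaddition of a nitrone to an alkyne.

The forecaster reasoned that neither partner carried a strong donor or acceptor group. It thought that the phenyl ring on N2 would stabilise the nitrone a little. It reasoned that a linear triple bond should pay for its bending. The forecaster judged that a concerted passage should keep the barrier within bounds. The forecaster argued that two new sigma bonds should outweigh the pi bonds given up. It expected the weak nitrogen-oxygen single bond of the product to give a part of that back. It expected the loss of the charge separation of the dipole to add to the gain. The forecaster concluded that the step should be strongly exothermic.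

Before we write any energy on the board, one convention: unless something else is named, an energy here is an electronic energy at ωB97M-V/def2-TZVP on geometries from B3LYP-D3(BJ)/def2-SVP in the gas phase and a barrier is counted from the separated molecules. The climb to the saddle point comes out as a barrier that comes to 11.6 kcal/mol in electronic energy above the separated molecules at ωB97M-V/def2-TZVP//B3LYP-D3(BJ)/def2-SVP in the gas phase. The blind forecast of 22.0 kcal/mol for the barrier in electronic energy above the separated molecules at ωB97M-V/def2-TZVP//B3LYP-D3(BJ)/def2-SVP in the gas phase proved 10.4 kcal/mol too high.

Another starting point is the complex that the two partners form, and from there we read a barrier that comes to 18.6 kcal/mol in electronic energy above the complex of the two partners at ωB97M-V/def2-TZVP//B3LYP-D3(BJ)/def2-SVP in the gas phase. We can also ask how far apart the two zeros lie on the method that produced the geometries. Counted from the complex of the two partners the barrier in electronic energy at B3LYP-D3(BJ)/def2-SVP in the gas phase is 9.0 kcal/mol higher than counted from the separated molecules. Keep basis-set superposition in mind: with a double-zeta basis, partners that sit close use each other's basis functions, so the complex and the saddle point both come out a few kcal/mol too low relative to the separated molecules. Now we keep the geometries and change the method.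

In the calculation, with the saddle point and the minima on both sides kept as optimised at B3LYP-D3(BJ)/def2-SVP, the barrier in electronic energy above the separated molecules in the gas phase comes to 6.5 kcal/mol at B3LYP-D3(BJ)/def2-SVP, 6.0 kcal/mol at B3LYP-D3(BJ)/6-31G(d), 11.3 kcal/mol at M06-2X/6-311+G(d,p), 13.0 kcal/mol at M06-2X/def2-TZVP and 11.6 kcal/mol at ωB97M-V/def2-TZVP. We take the shifts in turn. From B3LYP-D3(BJ)/def2-SVP to B3LYP-D3(BJ)/6-31G(d)//B3LYP-D3(BJ)/def2-SVP the barrier, counted from the separated molecules, moves by 0.5 kcal/mol: the two values count as about the same; both barriers are in electronic energy in the gas phase. Next on the board, from B3LYP-D3(BJ)/def2-SVP to M06-2X/6-311+G(d,p)//B3LYP-D3(BJ)/def2-SVP the barrier, counted from the separated molecules, rises by 4.8 kcal/mol; both barriers are in electronic energy in the gas phase. We write one more beside those: from B3LYP-D3(BJ)/def2-SVP to M06-2X/def2-TZVP//B3LYP-D3(BJ)/def2-SVP the barrier, counted from the separated molecules, rises by 6.5 kcal/mol; both barriers are in electronic energy in the gas phase.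

Last come the continuum media, applied to the same saddle point. Here going from the gas phase to a conductor-like polarizable continuum model of acetonitrile at B3LYP-D3(BJ)/def2-SVP, in electronic energy, raises the barrier, counted from the separated molecules, by 2.8 kcal/mol, and going from the gas phase to the SMD (solvation model based on density) continuum model of acetonitrile at B3LYP-D3(BJ)/def2-SVP, in electronic energy, raises the barrier, counted from the separated molecules, by 2.8 kcal/mol. With the other medium, going from the gas phase to a conductor-like polarizable continuum model of toluene at B3LYP-D3(BJ)/def2-SVP, in electronic energy, raises the barrier, counted from the separated molecules, by 1.6 kcal/mol, and going from the gas phase to the SMD (solvation model based on density) continuum model of toluene at B3LYP-D3(BJ)/def2-SVP, in electronic energy, raises the barrier, counted from the separated molecules, by 2.1 kcal/mol.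

Now to where the step leads. The step shows a reaction energy of -42.7 kcal/mol in electronic energy between the minima at the two ends of the path at B3LYP-D3(BJ)/def2-SVP in the gas phase. We also write down a reaction energy of -44.0 kcal/mol in electronic energy between the minima at the two ends of the path at ωB97M-V/def2-TZVP//B3LYP-D3(BJ)/def2-SVP in the gas phase. The calculation has a reaction energy of -52.8 kcal/mol in electronic energy between the separate, relaxed molecules of the two sides at ωB97M-V/def2-TZVP//B3LYP-D3(BJ)/def2-SVP in the gas phase. The blind forecast of -38.0 kcal/mol for the reaction energy in electronic energy between the separate, relaxed molecules of the two sides at ωB97M-V/def2-TZVP//B3LYP-D3(BJ)/def2-SVP in the gas phase proved 14.8 kcal/mol too high.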